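What exactly changes when the acetyl group of this molecule passes from one oxygen to the other, and how high is the barrier?

Start with the groups on the reacting atoms, in the reaction as drawn: `C[C:6](=O)[O:1]/[C:5](C)=[CH:3]\[C:8](c1cccc(F)c1)=[O:2]>>C[C:6](=O)[O:2]/[C:8](c1cccc(F)c1)=[CH:3]\[C:5](C)=[O:1]`. The step drawn here, read from left to right, is a 1,5-shift of an acyl group between the two oxygens of an enol ester of a 1,3-dicarbonyl compound.

Read the left-hand side along its chain. The acyl group is an acetyl group: C6 carries a methyl group, a doubly bonded oxygen and O1. O1 is the ester oxygen, and it links C6 to C5. C5 carries a methyl group and stands in a double bond to C3. C3 bears a single hydrogen and is joined to C8. C8 is a ketone carbon: it carries a phenyl ring with a fluorine at the meta position, and it has a double bond to O2. So the reactant has its ester oxygen on the methyl-bearing carbon of the chain and its ketone on the aryl-bearing carbon, and O2 has no bond to anything but C8.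

Now the changes. O1-C6 breaks and O2-C6 forms, so the acetyl group leaves O1 and ends on O2. In the same step C5-O1 rises to a double bond, O2-C8 drops to a single bond, C8-C3 rises to a double bond and C3-C5 drops to a single bond. The fluorine, the phenyl ring and the two methyl groups are in none of the bonds that change.

The product, `C[C:5](=[O:1])/[CH:3]=[C:8](\[O:2][C:6](C)=O)c1cccc(F)c1`, is again an enol ester: C8 now bears the ester oxygen O2 and a double bond to C3, and C5 is a ketone carbon bearing its methyl group.

In this class one molecule passes through the saddle point; level, geometries and harmonic frequencies: B3LYP-D3(BJ)/def2-SVP, gas phase; both barriers count from the reactant at its lowest located minimum.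

The energy that vibrations keep at absolute zero, the zero-point energy, differs between starting point and saddle point: that difference is added.

The barrier goes from 12.0 kcal/mol in electronic energy to 11.4 kcal/mol with zero-point energy: by -0.6 kcal/mol.

213 reactions counted for the class: a median correction of -0.5 kcal/mol, four in five between -0.9 kcal/mol and -0.3 kcal/mol.

A margin of 0.4 kcal/mol around the electronic barrier less 0.5 kcal/mol took in at least four in five of these reactions: keep it for a further reaction.

12.0 kcal/mol less 0.5 kcal/mol leaves 11.5 kcal/mol; computed: 11.4 kcal/mol; the gap, 0.1 kcal/mol, lies inside the margin.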